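The bonds to be made and broken can be read from the reaction as drawn, `CN(C)[CH2:7]/[CH:4]=[CH:6]\[CH:3]=[CH:8]/[CH:10]=[CH2:9]>>CN(C)/[CH:7]=[CH:4]/[CH:6]=[CH:3]\[CH:8]=[CH:10]/[CH3:9]`: H7-C9 forms and H7-C7 breaks, and no other bond to hydrogen changes. The step drawn here, read from left to right, is a [1,7]-sigmatropic hydrogen shift.

The reactant is an open chain of seven carbons, running C7, C4, C6, C3, C8, C10, C9, with no ring anywhere in it. C7 is a methylene carbon: it bears H7, a second hydrogen that stays in place, and the nitrogen of a dimethylamino group, whose two methyl groups take no part in the bond changes. The chain holds three double bonds that alternate with single bonds: C4-C6, C3-C8 and C10-C9. C4-C6 and C3-C8 are both drawn cis, and the chain ends in a terminal methylene group at C9. Both structures are neutral, with no formal charge on any atom, and no carbon-carbon bond forms or breaks. Between the two positions of the hydrogen, every carbon-carbon bond from C7 to C9 changes its order. C7-C4, C6-C3 and C8-C10 each rise to a double bond. C4-C6, C3-C8 and C10-C9 each drop to a single bond.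

In the product, C7 bears the nitrogen and one hydrogen, and the dimethylamino group stands directly on the new C7-C4 double bond, drawn trans to C6. The new C6-C3 and C8-C10 double bonds are both drawn cis, and C9 is now a methyl group that carries the former H7.

Counted from the reactant at its lowest located minimum: electronic energies, gas phase, geometries from B3LYP-D3(BJ)/def2-SVP throughout. From B3LYP-D3(BJ)/def2-SVP to ωB97M-V/def2-TZVP this step's barrier goes from 17.9 kcal/mol to 24.5 kcal/mol: by +6.6 kcal/mol. Its class, 151 steps computed alike, has a median of +6.5 kcal/mol for that change, with eight of ten from +5.7 kcal/mol to +7.3 kcal/mol: this step lies inside that span. Add the class's median to a barrier at B3LYP-D3(BJ)/def2-SVP: in eight of ten or more of these steps the sum lay within 0.8 kcal/mol of the barrier at ωB97M-V/def2-TZVP; on a next step of the class allow for as much. On this step itself 17.9 kcal/mol with the median added gives 24.4 kcal/mol, 0.1 kcal/mol from the 24.5 kcal/mol at ωB97M-V/def2-TZVP: within that allowance.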